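`C[Si](C)(C)O[C@@H:3]1[CH2:4][O:7][C:8]1=O`

Two bonds have to break, C3-C4 and O7-C8, in the step as drawn: `C[Si](C)(C)O[C@@H:3]1[CH2:4][O:7][C:8]1=O>>C[Si](C)(C)O[CH:3]=[C:8]=O.[CH2:4]=[O:7]`. The step drawn here, read from left to right, is a [2+2] cycloreversion of a beta-lactone to a ketene and a carbonyl compound.

Reactant first. `C[Si](C)(C)O[C@@H:3]1[CH2:4][O:7][C:8]1=O` is a four-membered ring of C3, C4, O7 and C8. O7 is the ring oxygen and C8 the ring's carbonyl carbon, with its unlabelled oxygen double-bonded outside the ring, so O7 and C8 are the ester link of a cyclic ester. C4 is a methylene carbon between C3 and O7. C3 carries one hydrogen and a trimethylsilyloxy group, attached through its oxygen, and it is the one stereocentre drawn.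

Now the product side, two separate molecules. One is `C[Si](C)(C)O[CH:3]=[C:8]=O`, the ketene: C8 is its central carbon, double-bonded to C3 and to its oxygen, and C3 is the end bearing the hydrogen and the silyloxy group. The other is `[CH2:4]=[O:7]`, formaldehyde, made of C4 and O7. Note for later: C3-C8 rises to a double bond, and C4-O7 rises to a double bond. No two atoms that were apart in the reactant end up bonded. C3 has three partners in the ketene, so the stereocentre is gone.

The geometries come from B3LYP-D3(BJ)/def2-SVP and stay the same at both levels; the energies are electronic, in the gas phase; reaction energies are differences between the separate, relaxed molecules of the two sides. At B3LYP-D3(BJ)/def2-SVP this step's reaction energy is 46.9 kcal/mol; at ωB97M-V/def2-TZVP it is 46.8 kcal/mol; the shift is -0.1 kcal/mol. In this class, with 167 steps counted, the median shift is +1.3 kcal/mol, with eight of ten between 0.0 kcal/mol and +1.8 kcal/mol; among those counted, this step lies under that span. As to a further step of the class, the class's rule gives its reaction energy at ωB97M-V/def2-TZVP as the one at B3LYP-D3(BJ)/def2-SVP plus 1.3 kcal/mol, with a margin of 1.3 kcal/mol, as far as that span reaches from the median; that margin is on the change of level alone. On this step: 46.9 kcal/mol plus 1.3 kcal/mol gives 48.2 kcal/mol; at ωB97M-V/def2-TZVP the calculation gives 46.8 kcal/mol, a gap of 1.4 kcal/mol, outside the margin.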